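Look first at what sits on the reacting atoms. Take `COC(=O)C[C:5]#[N+:9][S-:7]`: C5 carries a methylene, and that methylene leads on to the methyl ester group. C5 is triple-bonded to N9, which carries a formal positive charge, and S7 at the end carries a formal negative one. Now take `[CH2:1]=[CH:8]C(N)=O`: C8 bears the primary amide group, and C1 is the bare methylene end of the double bond.

Here is the step as drawn: `COC(=O)C[C:5]#[N+:9][S-:7].NC(=O)[CH:8]=[CH2:1]>>COC(=O)C[C:5]1=[N:9][S:7][C@H:8](C(N)=O)[CH2:1]1`.

As drawn, from left to right, this step is a 1,3-dipolar cycloaddition of a nitrile sulfide to an alkene.

Which bonds change? Two bonds form, C5-C1 and S7-C8. C5-N9 drops to a double bond, and C1-C8 drops to a single bond. The product `COC(=O)CC1=NS[C@H](C(N)=O)C1` holds a five-membered ring.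

What would you predict from the structures alone? The forecaster reasoned that this dipole was intrinsically high in energy and reactive. It expected the cost to lie in bending the linear dipole and pyramidalizing the alkene carbons. The forecaster concluded that the barrier should be low. The forecaster argued that two pi bonds would be traded for two new sigma bonds, so the reaction should run strongly downhill.

So how high is the climb? Unless something else is named, an energy here is an electronic energy at ωB97M-V/def2-TZVP on geometries from B3LYP-D3(BJ)/def2-SVP in the gas phase, and a barrier is counted from the separated molecules. The saddle point stands at a 4.1 kcal/mol barrier in electronic energy above the separated molecules at ωB97M-V/def2-TZVP//B3LYP-D3(BJ)/def2-SVP in the gas phase. The blind forecast of 10.5 kcal/mol for the barrier in electronic energy above the separated molecules at ωB97M-V/def2-TZVP//B3LYP-D3(BJ)/def2-SVP in the gas phase lies 6.4 kcal/mol over the calculated value.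

But which energy do you mean? Next in line stands a 5.8 kcal/mol barrier in electronic energy with zero-point energy above the separated molecules at ωB97M-V/def2-TZVP//B3LYP-D3(BJ)/def2-SVP in the gas phase. The enthalpy of activation is the heat taken up in going from the starting point to the saddle point at constant pressure. For this step you read a 5.0 kcal/mol barrier in enthalpy above the separated molecules at ωB97M-V/def2-TZVP//B3LYP-D3(BJ)/def2-SVP in the gas phase. Turning to free energy, you reach a 19.9 kcal/mol barrier in free energy (harmonic, 1 atm) above the separated molecules at ωB97M-V/def2-TZVP//B3LYP-D3(BJ)/def2-SVP in the gas phase. Treat the low modes by Grimme's scheme and you have a 20.2 kcal/mol barrier in free energy (low modes after Grimme, 1 atm) above the separated molecules at ωB97M-V/def2-TZVP//B3LYP-D3(BJ)/def2-SVP in the gas phase. Change the standard state and the harmonic treatment gives an 18.0 kcal/mol barrier in free energy (harmonic, 1 M) above the separated molecules at ωB97M-V/def2-TZVP//B3LYP-D3(BJ)/def2-SVP in the gas phase. The Grimme treatment then gives an 18.3 kcal/mol barrier in free energy (low modes after Grimme, 1 M) above the separated molecules at ωB97M-V/def2-TZVP//B3LYP-D3(BJ)/def2-SVP in the gas phase.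

And where do you start counting? Every one of those figures began at the separated molecules. Start at the complex and you find an 18.5 kcal/mol barrier in electronic energy above the complex of the two partners at ωB97M-V/def2-TZVP//B3LYP-D3(BJ)/def2-SVP in the gas phase. From that same zero, the enthalpy stands at a 17.7 kcal/mol barrier in enthalpy above the complex of the two partners at ωB97M-V/def2-TZVP//B3LYP-D3(BJ)/def2-SVP in the gas phase. The Grimme free energy shows a 19.6 kcal/mol barrier in free energy (low modes after Grimme, 1 atm) above the complex of the two partners at ωB97M-V/def2-TZVP//B3LYP-D3(BJ)/def2-SVP in the gas phase.

Now compare the two zeros on the geometry method itself. Counted from the complex of the two partners the barrier in electronic energy at B3LYP-D3(BJ)/def2-SVP in the gas phase is 17.7 kcal/mol higher than counted from the separated molecules. Keep basis-set superposition in mind: with a double-zeta basis, partners that sit close use each other's basis functions, so the complex and the saddle point both come out a few kcal/mol too low relative to the separated molecules.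

Where does the step lead?

The calculation reaches a -55.2 kcal/mol reaction energy in electronic energy between the separate, relaxed molecules of the two sides at ωB97M-V/def2-TZVP//B3LYP-D3(BJ)/def2-SVP in the gas phase. The blind forecast of -50.0 kcal/mol for the reaction energy in electronic energy between the separate, relaxed molecules of the two sides at ωB97M-V/def2-TZVP//B3LYP-D3(BJ)/def2-SVP in the gas phase lies 5.2 kcal/mol over the calculated value. The path shows a -40.8 kcal/mol reaction energy in electronic energy between the minima at the two ends of the path at ωB97M-V/def2-TZVP//B3LYP-D3(BJ)/def2-SVP in the gas phase. The geometry method shows a -31.7 kcal/mol reaction energy in electronic energy between the minima at the two ends of the path at B3LYP-D3(BJ)/def2-SVP in the gas phase.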